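What happens in this step, and what do I allow for on the barrier of a next step of its kind?

Let us begin with the groups at the reacting atoms, reading them off the reaction as drawn: `C[C:4]#[N+:5][O-:8].CN(c1ccccc1)[C:2]#[N:6]>>CN(c1ccccc1)[c:2]1[o:8][n:5][c:4](C)[n:6]1`. As drawn, from left to right, this step is a 1,3-dipolar cycloaddition of a nitrile oxide to a nitrile.

On the left stands the nitrile oxide, a chain of three atoms: C4, N5 and O8. C4 carries a methyl group and is joined to N5 by a triple bond. N5 bears a formal positive charge, and O8, at the end of the chain, bears a formal negative charge. O8 has N5 as its one neighbour.

The partner is the nitrile. Its carbon, C2, is joined to N6 by a triple bond, and the other neighbour of C2 is an amine nitrogen. That nitrogen carries a methyl group and a phenyl ring; it is not one of the reacting atoms, and it keeps all three of its substituents through the step. N6 is the end of the nitrile and bears nothing else.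

The labels pair C4 with N6 and O8 with C2, so two bonds form: C4-N6 and O8-C2. Written with localised bonds, the product has C4-N5 as a double bond, so this triple bond drops to a double bond. N6-C2 likewise drops to a double bond. The formal charges on N5 and O8 are gone. What is new in the product is a five-membered ring of C2, O8, N5, C4 and N6, in which C4 bears the methyl group and C2 bears the amine nitrogen with its methyl and phenyl groups.

Geometries from B3LYP-D3(BJ)/def2-SVP; on them electronic energies in the gas phase, barriers from the separated molecules. +3.4 kcal/mol: by so much this step's barrier moves from B3LYP-D3(BJ)/def2-SVP, 8.6 kcal/mol, to ωB97M-V/def2-TZVP, 12.0 kcal/mol. The class's own record, 32 steps computed alike: a median move of +3.8 kcal/mol, eight of ten from +3.2 kcal/mol to +4.5 kcal/mol: this step lies inside that span. What to allow for on a next step of this class computed alike: 0.7 kcal/mol around the barrier at B3LYP-D3(BJ)/def2-SVP with the class's median added, as in eight of ten or more of these steps. For this step too the sum came within the allowance: 12.4 kcal/mol, 0.4 kcal/mol from its barrier at ωB97M-V/def2-TZVP; with nothing added the two barriers lie 3.4 kcal/mol apart; this step is one of the 32 steps counted.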